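How high is the barrier of the step `Fc1c(F)c(F)c([N:5]=[N+:7]=[N-:2])c(F)c1F.FC(F)(F)OC[C:1]#[CH:4]>>Fc1c(F)c(F)c(-[n:5]2[n:7][n:2][cH:4][c:1]2COC(F)(F)F)c(F)c1F`, and which numbers can stand for it?

In the azide, N5 carries the pentafluorophenyl ring and N2 is the terminal nitrogen, with N7 between them. In the alkyne, C1 carries the methylene group with its trifluoromethoxy group, and C4 carries only hydrogen. The two new bonds are N5-C1 and N2-C4. As drawn, from left to right, this step is a 1,3-dipolar cycloaddition of an azide to an alkyne.

The forecaster reasoned that the pentafluorophenyl ring should make the azide a better electrophilic partner and lower the barrier. It reasoned that the side chain on C1 should make the alkyne somewhat electron-poor. The forecaster concluded that this pairing would be mismatched, and it expected a barrier in the typical range for a thermal uncatalysed step. The forecaster expected the step to run strongly downhill because an aromatic ring would replace the azide and the triple bond.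

To put numbers on the step, note that unless something else is named, an energy here is an electronic energy at ωB97M-V/def2-TZVP on geometries from B3LYP-D3(BJ)/def2-SVP in the gas phase and a barrier is counted from the separated molecules. The calculation finds a barrier that comes to 14.1 kcal/mol in electronic energy above the separated molecules at ωB97M-V/def2-TZVP//B3LYP-D3(BJ)/def2-SVP in the gas phase. The blind forecast of 22.0 kcal/mol for the barrier in electronic energy above the separated molecules at ωB97M-V/def2-TZVP//B3LYP-D3(BJ)/def2-SVP in the gas phase came out 7.9 kcal/mol too high.

Zero-point energy comes next, with a barrier that comes to 15.0 kcal/mol in electronic energy with zero-point energy above the separated molecules at ωB97M-V/def2-TZVP//B3LYP-D3(BJ)/def2-SVP in the gas phase. Enthalpy brings a barrier that comes to 14.5 kcal/mol in enthalpy above the separated molecules at ωB97M-V/def2-TZVP//B3LYP-D3(BJ)/def2-SVP in the gas phase. The harmonic free energy brings a barrier that comes to 28.8 kcal/mol in free energy (harmonic, 1 atm) above the separated molecules at ωB97M-V/def2-TZVP//B3LYP-D3(BJ)/def2-SVP in the gas phase. The other standard state then gives a barrier that comes to 26.9 kcal/mol in free energy (harmonic, 1 M) above the separated molecules at ωB97M-V/def2-TZVP//B3LYP-D3(BJ)/def2-SVP in the gas phase.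

The treatment of low modes after Grimme places the entropy of each vibration between that of a harmonic oscillator and that of a free rotor, closer to the rotor the softer the vibration, while zero-point energy and enthalpy stay harmonic. With that treatment the step has a barrier that comes to 30.0 kcal/mol in free energy (low modes after Grimme, 1 atm) above the separated molecules at ωB97M-V/def2-TZVP//B3LYP-D3(BJ)/def2-SVP in the gas phase. Its other standard state gives a barrier that comes to 28.1 kcal/mol in free energy (low modes after Grimme, 1 M) above the separated molecules at ωB97M-V/def2-TZVP//B3LYP-D3(BJ)/def2-SVP in the gas phase.

The level of theory is the next thing to vary. With the saddle point and the minima on both sides kept as optimised at B3LYP-D3(BJ)/def2-SVP, the barrier in electronic energy above the separated molecules in the gas phase comes to 7.4 kcal/mol at B3LYP-D3(BJ)/def2-SVP, 13.0 kcal/mol at M06-2X/6-311+G(d,p), 17.6 kcal/mol at M06-2X/def2-TZVP, 17.3 kcal/mol at ωB97X-D/def2-TZVP and 14.1 kcal/mol at ωB97M-V/def2-TZVP. Taken one by one, with B3LYP-D3(BJ)/def2-SVP as the reference, M06-2X/6-311+G(d,p)//B3LYP-D3(BJ)/def2-SVP gives a barrier, counted from the separated molecules, that is 5.6 kcal/mol higher, in electronic energy in the gas phase. Likewise, with B3LYP-D3(BJ)/def2-SVP as the reference, M06-2X/def2-TZVP//B3LYP-D3(BJ)/def2-SVP gives a barrier, counted from the separated molecules, that is 10.2 kcal/mol higher, in electronic energy in the gas phase. In the same way, with B3LYP-D3(BJ)/def2-SVP as the reference, ωB97X-D/def2-TZVP//B3LYP-D3(BJ)/def2-SVP gives a barrier, counted from the separated molecules, that is 9.9 kcal/mol higher, in electronic energy in the gas phase.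

Continuum solvent comes last. Going from the gas phase to a conductor-like polarizable continuum model of acetonitrile at B3LYP-D3(BJ)/def2-SVP, in electronic energy, raises the barrier, counted from the separated molecules, by 2.7 kcal/mol. Next, going from the gas phase to the SMD (solvation model based on density) continuum model of acetonitrile at B3LYP-D3(BJ)/def2-SVP, in electronic energy, raises the barrier, counted from the separated molecules, by 1.4 kcal/mol. Then, going from the gas phase to a conductor-like polarizable continuum model of toluene at B3LYP-D3(BJ)/def2-SVP, in electronic energy, raises the barrier, counted from the separated molecules, by 1.5 kcal/mol. Finally, going from the gas phase to the SMD (solvation model based on density) continuum model of toluene at B3LYP-D3(BJ)/def2-SVP, in electronic energy, moves the barrier, counted from the separated molecules, by 0.4 kcal/mol: the two values count as about the same.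

The step leads on to its product. The path ends with a reaction energy of -66.0 kcal/mol in electronic energy between the minima at the two ends of the path at ωB97M-V/def2-TZVP//B3LYP-D3(BJ)/def2-SVP in the gas phase. The geometry's own level gives a reaction energy of -63.5 kcal/mol in electronic energy between the minima at the two ends of the path at B3LYP-D3(BJ)/def2-SVP in the gas phase. The separate molecules give a reaction energy of -73.9 kcal/mol in electronic energy between the separate, relaxed molecules of the two sides at ωB97M-V/def2-TZVP//B3LYP-D3(BJ)/def2-SVP in the gas phase. The blind forecast of -60.0 kcal/mol for the reaction energy in electronic energy between the separate, relaxed molecules of the two sides at ωB97M-V/def2-TZVP//B3LYP-D3(BJ)/def2-SVP in the gas phase came out 13.9 kcal/mol too high.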